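Which groups sit on the reacting atoms in `C[C@@H](C1CC1)[CH:4]=[O+:7][BH-:9](C)C>>C[C@@H](C1CC1)[CH2:4][O:7][B:9](C)C`? Boron B9 carries two methyl groups and the hydrogen H9, and it is bonded to O7. C4 carries one hydrogen of its own, stands double-bonded to O7, and is bonded to a stereogenic carbon that bears a methyl group, a cyclopropyl group and a hydrogen.

As drawn, from left to right, this step is a hydride shift from boron to carbon in the Lewis adduct of a borane and a carbonyl compound.

What stands on the left? It is the single species `C[BH-:9](C)[O+:7]=[CH:4][C@@H](C)C1CC1`. The carbonyl compound within it is an aldehyde, with C4 as its carbonyl carbon. O7 has a formal positive charge, B9 has a formal negative charge, and B9 has four bonds.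

What stands on the right? It is `C[B:9](C)[O:7][CH2:4][C@@H](C)C1CC1`, a borinic ester with no formal charges. B9 has three bonds, to two methyl carbons and to O7. O7 links B9 to C4 through two single bonds, and C4 is a methylene carbon bearing the former H9 and its original hydrogen.

Which bonds are new, and which are gone? H9-C4 is the new bond. B9-H9 is lost, as H9 passes from B9 to C4. C4-O7 drops to a single bond.

By reaction energy is meant the difference between the reactant and the product, each at its lowest located minimum; one set of geometries, optimised at B3LYP-D3(BJ)/def2-SVP, serves both levels; the comparison is of electronic energies in the gas phase.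

From M06-2X/def2-TZVP to ωB97M-V/def2-TZVP this step's reaction energy goes from -48.3 kcal/mol to -46.1 kcal/mol, a shift of +2.2 kcal/mol.

For this class (253 counted steps), the shift has its median at +2.2 kcal/mol; +1.8 kcal/mol to +2.6 kcal/mol holds eight of ten; among those counted, this step lies inside that span.

On a further step of the class, the estimate of the reaction energy at ωB97M-V/def2-TZVP is the value at M06-2X/def2-TZVP plus 2.2 kcal/mol; the margin is 0.4 kcal/mol, as far as that span reaches from the median; such a margin covers the move from one level to the other and says nothing of the error left at the second.

Worked on this step, -48.3 kcal/mol plus 2.2 kcal/mol makes -46.1 kcal/mol: the value at ωB97M-V/def2-TZVP, to the tenth.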